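Student: How does this ring closure run, and how high is the climb?

Tutor: Start with the drawn structures. The reaction is `Br[C:8]#[N+:5][O-:6].C=CCOC(=O)[CH:2]=[CH2:1]>>C=CCOC(=O)[C@@H:2]1[C:8](Br)=[N:5][O:6][CH2:1]1`, and partner A is `[O-:6][N+:5]#[C:8]Br`, which bears N5, O6 and C8, and partner B is `C=CCOC(=O)[CH:2]=[CH2:1]`, which bears C1 and C2. C8 carries a bromine atom and is joined to N5, which in turn bears O6; N5 is drawn with a positive and O6 with a negative formal charge. On the other molecule, C2 carries the ester group, while C1 is a plain methylene end. The allyl group hangs on the ester oxygen, several atoms away from anything that reacts. Two bonds form: C8-C2 is a new bond, and O6-C1 closes the ring. The reacting atoms C1, C2, C8, N5 and O6 make up a ring of five atoms.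

What would one say from the drawing alone? The forecaster reasoned that both partners are short of electrons, so that neither should dominate the orbital interaction. It reasoned further that the carbon-carbon bond is made at the carbon bearing the ester, and it expected that to add to the barrier. On timing, the forecaster thought the carbon end of partner A the more polarizable and electrophilic end. It argued that the carbonyl group could take up negative character growing near C2. The forecaster therefore expected the carbon-carbon bond to be shorter and further along, with the carbon-oxygen bond still long.

Now the transition state itself. The optimised saddle point has C8-C2 at 2.30 Å and O6-C1 at 2.25 Å at the transition state. On the carbon-carbon distance, the forecast of 2.15 Å for C8-C2 was 0.15 Å too short, which counts as a hit. The forecast of 2.45 Å for O6-C1 was 0.20 Å too long.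

How far has each bond come? A word on terms: by bond order is meant the Wiberg bond order in the IAO basis, by charge the IAO charge, at B3LYP-D3(BJ)/def2-SVP. In those terms, C8-C2 stands at 25% of its change in bond order at the transition state, and O6-C1 stands at 26% of its change in bond order. As to which of the two is further, the blind forecast that C8-C2 would be further along than O6-C1 at the transition state does not hold: O6-C1 and C8-C2 are about equally far along at the transition state. Between the two ends of the path, the transition state is early.

What does it cost to bend each molecule into shape? Here a convention is needed: barriers are counted from the complex of the two partners; unless something else is named they are given in electronic energy, in the gas phase, at ωB97M-V/def2-TZVP//B3LYP-D3(BJ)/def2-SVP. For the bending, the electronic distortion energy of partner A at B3LYP-D3(BJ)/def2-SVP in the gas phase, 15.0 kcal/mol, is larger than that of partner B, 2.8 kcal/mol. Against that cost stands an electronic interaction energy of -14.1 kcal/mol between the two distorted partners at the transition state at B3LYP-D3(BJ)/def2-SVP in the gas phase.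

How high, then, is the climb? The calculation finds a barrier of 13.6 kcal/mol in electronic energy above the complex of the two partners at ωB97M-V/def2-TZVP//B3LYP-D3(BJ)/def2-SVP in the gas phase. Concerning that height, the blind forecast of 15.0 kcal/mol for the barrier in electronic energy above the complex of the two partners at ωB97M-V/def2-TZVP//B3LYP-D3(BJ)/def2-SVP in the gas phase was 1.4 kcal/mol too high, which counts as a hit. The step ends with a reaction energy in electronic energy between the minima at the two ends of the path at ωB97M-V/def2-TZVP//B3LYP-D3(BJ)/def2-SVP in the gas phase that comes to -49.0 kcal/mol.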